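`[H]/N=[C:6](/C)[NH:9][C:1](O)=[O:8]`

The forecaster thought at once of a migration: C6 would leave N9 and land on O8, across the carbamic acid unit. I start from the same drawing, `[H]/N=[C:6](/C)[NH:9][C:1](O)=[O:8]>>[H]/N=[C:6](/C)[O:8]/[C:1](O)=[N:9]/[H]`.

I read the bonds. C6-O8 forms. N9-C6 breaks. C1 sits between N9 and O8. So C6, N9, C1 and O8 close a ring of four atoms at the transition state. C6 also carries an imino nitrogen and a methyl group. C1 carries a hydroxyl group. That is all the drawing tells me.

Now the forecaster's chain of thought. The forecaster reasoned that a four-membered arrangement would align the oxygen lone pair poorly with the carbon it attacks. It reasoned that overlap would be weak, so the barrier should be high. The forecaster judged that the substituents on C6 would bring no great relief. It thought that N9 would be a poor leaving group unless the growing double bond to C1 helped it away. The forecaster held that the product should be less stabilized than the amide-type reactant, so the step should be uphill. From an uphill step the forecaster inferred that the transition state would be late. It expected the new carbon-oxygen bond to be already short there, and it expected the old carbon-nitrogen bond to be clearly stretched.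

I commit to that picture and turn to the geometry. The calculation starts with N9-C6 at 1.41 Å at the reactant end of the path. At the saddle point it gives C6-O8 at 1.89 Å and N9-C6 at 2.00 Å at the transition state. The path ends with C6-O8 at 1.41 Å at the product end of the path. The saddle point carries a single imaginary frequency of 521i cm-1. What moves in that mode? In the calculation, of the stretching of the two forming and breaking bonds in the imaginary mode, C6-O8 makes up 49%.

How far have the bonds changed? A convention comes in here: bond orders are Wiberg bond orders in the IAO basis and charges are IAO charges, at B3LYP-D3(BJ)/def2-SVP. The calculation gives a C6-O8 bond order of 0.38 at the transition state and an N9-C6 bond order of 0.35. The two flanking bonds show an N9-C1 bond order of 1.51 and a C1-O8 bond order of 1.30. In terms of progress, C6-O8 has covered 41% of the way to its product bond order. On the other side, N9-C6 has covered 67% of the way to its product bond order. The calculation finds that at the transition state, N9-C6 is further along than C6-O8. It also finds that on average the two forming and breaking bonds stand at 54% of their change in bond order at the transition state. As for the shape of the route, the path runs in two stages through a single transition state, with no minimum between them.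

Where does the charge sit? On the leaving nitrogen the calculation gives a charge of -0.33 e on N9 at the reactant end of the path and then a charge of -0.53 e on N9 at the transition state.

Now I need energies. For these, the level is ωB97M-V/def2-TZVP//B3LYP-D3(BJ)/def2-SVP in the gas phase and the energies are given in electronic energy, unless something else is named; a barrier is counted from the minimum at the reactant end of the path. The calculation gives a barrier of 54.4 kcal/mol in electronic energy above the minimum at the reactant end of the path at ωB97M-V/def2-TZVP//B3LYP-D3(BJ)/def2-SVP in the gas phase. Does the functional matter? The calculation says that on this one geometry the barrier in electronic energy above the minimum at the reactant end of the path in the gas phase comes to 55.5 kcal/mol at B3LYP-D3(BJ)/def2-SVP, 56.3 kcal/mol at M06-2X/def2-TZVP and 54.4 kcal/mol at ωB97M-V/def2-TZVP. For the whole step it gives a reaction energy of 24.2 kcal/mol in electronic energy between the minima at the two ends of the path at ωB97M-V/def2-TZVP//B3LYP-D3(BJ)/def2-SVP in the gas phase.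

I go through the guesses one at a time. On the forming bond, the blind forecast of 1.85 Å for C6-O8 at the transition state came out 0.04 Å too short, which counts as a hit. On the breaking bond, the forecast of 1.95 Å for N9-C6 came out 0.05 Å too short, which counts as a hit. On the height of the climb, the blind forecast of 44.0 kcal/mol for the barrier in electronic energy above the minimum at the reactant end of the path at ωB97M-V/def2-TZVP//B3LYP-D3(BJ)/def2-SVP in the gas phase came out 10.4 kcal/mol too low. On the place of the saddle point along the path, the blind forecast that the transition state would be late does not hold: the saddle point is central.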